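Let us start with what the forecaster could see. It had the drawn structures, the bonds that change, the method and the question; it had nothing of what the calculation gave. You are in the same position for a moment, so look at the reactant, `C=[C:8]([OH:4])[CH:3](N)[C:6](C)=O`. C8 is an enol carbon: it carries the hydroxyl oxygen O4 and a terminal methylene group. C8 is joined to C3, which bears the amino group, and C3 is joined to the acetyl carbon C6. The products are `C=[C:8]=[CH:3]N` and `C[C:6](=O)[OH:4]`. What has to happen? C6-O4 forms, C3-C6 breaks and C8-O4 breaks, and the carbon chain that remains is drawn as an allene. The atoms C3, C8, O4 and C6 are linked in a chain in the reactant, so joining C6 to O4 closes them into a loop.

Now the reasoning from the structures alone. The forecaster pictured one motion through a ring of these four atoms, with the acyl group passing from carbon to oxygen. It reasoned that overlap at the new carbon-oxygen contact would be poor while the acyl carbon is still tied to C3. It thought that a cumulated product would add to the cost. The forecaster judged that the amino group and the carbonyl oxygen could ease the passage, but it thought that neither would remove the geometric penalty. A costly climb was therefore expected. The forming bond should still be long at the top, in the forecaster's view. The enol carbon-oxygen bond was expected to be stretched only moderately beyond its starting value, since the forecaster thought that the two cleavages would have to advance jointly for the allene to appear. With these changes pictured as partway through, the forecaster concluded that the top would lie midway between the two ends.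

Where do the atoms stand in the optimised structures? Take the forming bond. The saddle point has a C6-O4 distance of 1.60 Å at the transition state, and the path ends with a C6-O4 distance of 1.34 Å at the product end of the path. The blind forecast of 1.95 Å for C6-O4 at the transition state was 0.35 Å too long. And the bond from the enol carbon to its oxygen? The path begins with a C8-O4 distance of 1.36 Å at the reactant end of the path, and at the top you find a C8-O4 distance of 1.91 Å at the transition state. For this second length, the forecast of 1.80 Å for C8-O4 was 0.11 Å too short, which counts as a hit. The third bond of the ring goes from a C3-C6 distance of 1.54 Å at the reactant end of the path to a C3-C6 distance of 1.96 Å at the transition state.

How high is the climb? A word on conventions: the level is ωB97M-V/def2-TZVP//B3LYP-D3(BJ)/def2-SVP in the gas phase and the energies are given in electronic energy, unless something else is named; a barrier is counted from the minimum at the reactant end of the path. The calculation gives a barrier of 76.2 kcal/mol in electronic energy above the minimum at the reactant end of the path at ωB97M-V/def2-TZVP//B3LYP-D3(BJ)/def2-SVP in the gas phase. The blind forecast of 45.0 kcal/mol for the barrier in electronic energy above the minimum at the reactant end of the path at ωB97M-V/def2-TZVP//B3LYP-D3(BJ)/def2-SVP in the gas phase was 31.2 kcal/mol too low. Across the whole step you have a reaction energy in electronic energy between the minima at the two ends of the path at ωB97M-V/def2-TZVP//B3LYP-D3(BJ)/def2-SVP in the gas phase that comes to 14.8 kcal/mol.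

How far have the bonds come at the top? You need to know what is being counted: the bond orders are of Wiberg's kind, in the IAO basis and the charges are IAO charges, at B3LYP-D3(BJ)/def2-SVP. Bond by bond, C6-O4 has made 58% of its change in bond order at the transition state, C3-C6 has made 52% of its change in bond order, and C8-O4 has made 66% of its change in bond order. Over all of them, the three forming and breaking bonds have made 59% of their change in bond order on average, and the computed structure shows a synchronicity of 0.94 at the transition state. As for the course of the path, the path has a single stage. On the place of the saddle point between the two ends, the blind forecast that the transition state would be central holds: the transition state is central.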